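`[H]/[N:4]=[CH:1]/[CH:6](C)[CH2:5][CH:2](C)N`

Let us draw the ring in which everything changes: N4, C1, C6, C5, C2 and H2, six atoms, closed at the saddle point by the contact between N4 and H2. The reactant is `[H]/[N:4]=[CH:1]/[CH:6](C)[CH2:5][CH:2](C)N`, and the whole step reads `[H]/[N:4]=[CH:1]/[CH:6](C)[CH2:5][CH:2](C)N>>C/[CH:6]=[CH:1]\[NH2:4].C[C:2](N)=[CH2:5]`.

We read the changes off the drawing. N4-H2 forms. C2-H2 breaks. C5-C6 breaks, and that cuts the chain into two molecules, `C/[CH:6]=[CH:1]\[NH2:4]` and `[CH2:5]=[C:2](C)N`. Around the ring, C2-C5 rises to a double bond, C1-C6 rises to a double bond, and N4-C1 drops to a single bond.

What sits on these atoms? C2 carries a methyl group and an amino group beside the hydrogen that it gives up. C6 carries a methyl group. N4 is the imine nitrogen and has one hydrogen of its own; in the product it has two.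

That leaves us with questions. How long are the three forming and breaking bonds at the saddle point? How far has each come in bond order? Does the saddle point look like the reactant or like the products?

On the distances, the calculation gives 1.22 Å for N4-H2 and 1.47 Å for C2-H2 and 2.08 Å for C5-C6 at the transition state.

A word on terms: by bond order is meant the Wiberg bond order in the IAO basis, by charge the IAO charge, at B3LYP-D3(BJ)/def2-SVP on the data set's geometries. On the hydrogen and its two partners, the calculation has it that N4-H2 stands at 60% of its change in bond order at the transition state, and C2-H2 stands at 63% of its change in bond order. For the carbon-carbon bond it finds that C5-C6 stands at 49% of its change in bond order. Over the three, on average the three forming and breaking bonds stand at 57% of their change in bond order. In the calculation's verdict, this is a central transition state.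

What of the three bonds that only change order? The calculation gives C2-C5 with a bond order of 1.34 at the transition state, C1-C6 with a bond order of 1.38 and N4-C1 with a bond order of 1.41.

Does the hydrogen carry charge in the ring? The calculation gives H2 with a charge of 0.20 e and N4 with a charge of -0.44 e.

Now we come to the energies, and we fix the convention: barriers are counted from the reactant as the data set optimised it on its own; unless something else is named they are given in electronic energy, in the gas phase, at B3LYP-D3/TZVP. The RGD1 data set reports no path followed from this saddle point at a DFT level; it assigned the saddle point to this reaction with a trained classifier; the energies, at B3LYP-D3/TZVP, are the set's own, and the bond orders and charges are ours, at B3LYP-D3(BJ)/def2-SVP on the set's geometries.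

How high is the climb? The calculation gives a barrier of 54.6 kcal/mol in electronic energy at B3LYP-D3/TZVP in the gas phase (above the reactant as the data set optimised it on its own). How do the two sides compare? It gives a 15.7 kcal/mol reaction energy in electronic energy at B3LYP-D3/TZVP in the gas phase (between the molecules of the two sides, each as the data set optimised it on its own). And for the way back, where the two products join again, it gives a 38.9 kcal/mol reverse barrier in electronic energy at B3LYP-D3/TZVP in the gas phase (above the separate products, each as the data set optimised it on its own).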